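The bonds that have to be made and broken are named by the atom labels of `O=[CH:8][C@@H:5]1C[C@@H]1O>>[H][H].O=[C:8]=[C:5]1C[C@@H]1O`. The class of this step gathers steps that start from one molecule, drawn from two public data sets and recomputed at one level, in each of which, as here, a hydrogen-hydrogen bond forms, two carbon-hydrogen bonds break and a carbon-carbon single bond becomes a double bond. In the steps of one class the same bonds change and the same ones share an atom; the members have at most 9 non-hydrogen atoms.

The bond to be made is H5-H8; the bonds to be broken are C5-H5 and C8-H8, and C5-C8 rises to a double bond. The reactant is a cyclopropane with two substituents: a formyl group on C5 and a hydroxyl group on a second ring carbon, with a methylene group as the third ring member. C8 is the formyl carbon. It carries a doubly bonded oxygen and H8, and its remaining bond runs to C5. C5 is a ring carbon bearing H5 and C8 as well as its two ring neighbours, and it carries a stereo mark in the drawing. H5 and H8 are attached to neighbouring carbons. At the saddle point H5, H8, C8 and C5 form a ring of four atoms. One product is a molecule of dihydrogen, made of H5 and H8. The other is a ketene, and what is new in it is the run of double bonds from C5 through C8 to the oxygen: C8 now bears the oxygen and C5 alone, C5 bears C8 and its two ring neighbours, and the stereo mark at C5 is gone.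

B3LYP-D3(BJ)/def2-SVP for energies, geometries and harmonic frequencies alike, an ideal gas at 298.15 K and 1 atm; in this class one molecule passes through the saddle point, and barriers count from the minimum at the reactant end of the path. To reach a free energy of activation the electronic barrier is corrected for zero-point energy, for thermal enthalpy and, through minus the temperature times its change, for entropy. This step has an electronic barrier of 91.8 kcal/mol; in free energy it stands at 85.2 kcal/mol: a correction of -6.6 kcal/mol. 87 of this class's steps give a median correction of -6.6 kcal/mol; their middle four fifths span -7.8 kcal/mol to -5.6 kcal/mol; the step told here lies inside that range. On a further step of the class take 6.6 kcal/mol off the electronic barrier and keep a margin of 1.2 kcal/mol: that held in at least four of five counted steps. Here: 91.8 kcal/mol less 6.6 kcal/mol leaves 85.2 kcal/mol, against 85.2 kcal/mol computed: 0.0 kcal/mol apart, inside the margin.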